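`CO[CH2:1][C@H:5](C)[O:7][C:9](SC)=[S:3]>>CO/[CH:1]=[CH:5]\C.CS[C:9](=[O:7])[SH:3]`

`CS[C:9](=[S:3])[O:7][C@@H:5](C)[CH2:1]C#N>>CS[C:9]([SH:3])=[O:7].C/[CH:5]=[CH:1]\C#N`

The two reactions shown share their class: either one, taken from left to right as drawn, is a Chugaev elimination.

Both the methoxymethyl member and the cyanomethyl member have the same ester core on the left-hand side: thiocarbonyl carbon C9 carries a methylthio group, double-bonded sulfur S3 and oxygen O7, and O7 links it to the stereocentre C5, which also carries a methyl group. Next to C5 stands the methylene carbon C1, which holds H1. On the right-hand side, each member has two separate molecules: an alkene made of C1 and C5, and a dithiocarbonate with the former H1 on S3. The methoxymethyl member gives an enol ether, the cyanomethyl member an unsaturated nitrile.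

In both reactions, a new bond forms between H1 and S3, while H1-C1 and C5-O7 break. C1-C5 rises to a double bond, O7-C9 rises to a double bond, and C9-S3 drops to a single bond.

The changed group stands on C5: methoxymethyl in one member, cyanomethyl in the other. Its methylene carbon is C1, so the methoxy or cyano part stands directly on an atom whose bonds change. On the right-hand side, that part stands on C1 of the alkene.

Which member has the lower, that is the more negative, reaction energy is said only for differences above 1.0 kcal/mol; the level B3LYP-D3(BJ)/def2-SVP and the gas phase are common to the four reaction energies; a reaction energy is, for both members, the difference between the separate, relaxed molecules of the two sides, left-hand side subtracted from right-hand side; structures are not part of the comparison: reactants and products are those of B3LYP-D3(BJ)/def2-SVP, and so are the harmonic frequencies; free energy is meant at 298.15 K, with each molecule as an ideal gas at 1 atm; one molecule ends as two in both reactions: translation and rotation are gained at the cost of vibration, a gain of entropy that the free energy counts and the electronic energy does not.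

The methoxymethyl member's reaction energy in electronic energy amounts to 12.4 kcal/mol, the cyanomethyl member's to 12.9 kcal/mol: too close to call, the difference being 0.5 kcal/mol.

In free energy, -6.3 kcal/mol is computed as the reaction energy of the methoxymethyl member, -5.1 kcal/mol as that of the cyanomethyl member, so that the methoxymethyl member lies 1.2 kcal/mol lower.

The difference, the cyanomethyl member's reaction energy less the methoxymethyl member's, is itself a reaction energy: that of a formal exchange, the cyanomethyl member's reaction run forwards and the methoxymethyl member's run backwards.

The methoxymethyl member's reaction energy shifts by -18.7 kcal/mol between electronic energy and free energy; the cyanomethyl member's shifts by -18.0 kcal/mol; that takes the difference from +0.5 kcal/mol to +1.2 kcal/mol: a change of 0.7 kcal/mol.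

The count for this class covers 75 pairs built from 92 reactions: signs aside, the median is 18.4 kcal/mol for a reaction energy's shift and 0.6 kcal/mol for a difference's change, and 0.9 kcal/mol bounds the change in eight pairs out of ten; of 61 pairs with a lower member in electronic energy, that member is still the lower in free energy in 57, the other one in none, and the call is too close in 4; this pair is one of the pairs counted for the class.

In the case of one more pair from this class, the difference in free energy can be put equal to the one in electronic energy, a rule that is off by 0.9 kcal/mol or less eight times out of ten; the ranking is kept in 57 of 61 ranked pairs; for a single reaction energy the median shift is 18.4 kcal/mol: at least twice a difference's 0.6 kcal/mol; the counts compare one setting with the other and give no verdict on the harmonic treatment.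

This pair's own difference changes by 0.7 kcal/mol between the two settings, within the rule's 0.9 kcal/mol; no ranking can be given in electronic energy; in free energy the methoxymethyl member is the lower.

How often such an estimate holds was counted on some computed cases of the class; for further cases it may hold less often.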